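`FC(F)(F)/[CH:3]=[CH:5]/[CH:6]=[CH2:8].C[C:7]#[C:2]C#N>>C[C:7]1=[C:2](C#N)[C@@H:3](C(F)(F)F)[CH:5]=[CH:6][CH2:8]1`

`C/[CH:3]=[CH:5]/[CH:6]=[CH2:8].C[C:7]#[C:2]C#N>>C[C@@H:3]1[CH:5]=[CH:6][CH2:8][C:7](C)=[C:2]1C#N`

Read from left to right, both reactions drawn here are of one class: each is a Diels-Alder reaction with an alkyne as the dienophile.

Start with what stays the same: the trifluoromethyl member and the methyl member share the alkyne `C[C:7]#[C:2]C#N`, which has a methyl group on C7 and a cyano group on C2. They also share the four-carbon diene chain C3, C5, C6, C8, with double bonds C3-C5 and C6-C8 joined by the single bond C5-C6. C8 is a bare methylene end.

In both reactions, two bonds form: C8-C7 and C3-C2. No atom-to-atom link breaks. C3-C5 and C6-C8 each drop to a single bond, C5-C6 rises to a double bond, and the triple bond C7-C2 drops to a double bond.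

The one group that changes sits on C3, directly on an atom that takes on a new bond. The trifluoromethyl member starts from `C=C/C=C/C(F)(F)F`, with a trifluoromethyl group there. The methyl member starts from `C=C/C=C/C`, with a methyl group there.

The products are `C[C:7]1=[C:2](C#N)[C@@H:3](C(F)(F)F)[CH:5]=[CH:6][CH2:8]1` for the trifluoromethyl member and `C[C:7]1=[C:2](C#N)[C@H:3](C)[CH:5]=[CH:6][CH2:8]1` for the methyl member. Each is a six-membered carbon ring running C2, C3, C5, C6, C8, C7, with double bonds at C7-C2 and C5-C6. In each ring, C8 is a methylene and C3 holds one hydrogen and the varied group.

No structure is optimised anew for the other kind of energy: geometries and harmonic frequencies are those of B3LYP-D3(BJ)/def2-SVP; gaps of 1.0 kcal/mol or less are left uncalled; for either member a barrier is the height above the separated molecules; the level B3LYP-D3(BJ)/def2-SVP and the gas phase apply to every barrier here; 298.15 K and 1 atm, ideal gas, are the conditions of the free energies; from two separated molecules a barrier in free energy also counts the free motion that is lost when the two move as one at the saddle point, which the electronic energy leaves out.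

For the trifluoromethyl member the barrier in electronic energy is 20.2 kcal/mol, for the methyl member it is 14.8 kcal/mol, a gap of 5.4 kcal/mol with the methyl member as the lower.

In free energy the barrier is 33.6 kcal/mol for the trifluoromethyl member and 28.5 kcal/mol for the methyl member, a gap of 5.1 kcal/mol with the methyl member as the lower.

Between electronic energy and free energy the two barriers move by +13.4 kcal/mol (the trifluoromethyl member) and +13.7 kcal/mol (the methyl member); taken as the methyl member's barrier less the trifluoromethyl member's, the gap is -5.4 kcal/mol in electronic energy and -5.1 kcal/mol in free energy, a move of 0.3 kcal/mol.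

Across 215 counted pairs of 239 reactions in this class, barriers move by 12.5 kcal/mol in the median, gaps by 0.4 kcal/mol, each taken without its sign; in eight of ten pairs the gap moves by 0.7 kcal/mol at most; where the gap is called in electronic energy, in 138 pairs, the order holds in free energy in 126, turns in none and is too close to call in 12; this pair is one of those counted.

As for a further pair of this class, the gap in electronic energy carries over to free energy as it is, within 0.7 kcal/mol in eight cases of ten; the barriers themselves move at least twice as far: 12.5 kcal/mol in the median against 0.4 kcal/mol; these numbers leave aside how near the harmonic treatment comes to the truth.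

The gap of this pair moves by 0.3 kcal/mol, which lies within the 0.7 kcal/mol that covers eight cases of ten; the pair's order holds: the methyl member has the lower barrier in electronic energy and in free energy.

How often such an estimate holds was counted on some computed cases of the class; for further cases it may hold less often.

With the geometries unchanged, a better level, ωB97M-V/def2-TZVP, gives electronic barriers of 26.3 kcal/mol for the trifluoromethyl member and 22.1 kcal/mol for the methyl member.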